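The bonds to be made and broken are read from the labelled reaction: `CC/[CH:4]=[N+:1](/C)[O-:2].C[C:9]([N+](=O)[O-])=[CH2:6]>>CC[C@@H:4]1[N:1](C)[O:2][CH2:6][C@:9]1(C)[N+](=O)[O-]`. The step drawn here, read from left to right, is a 1,3-dipolar cycloaddition of a nitrone to an alkene. Two bonds form, C4-C9 and O2-C6, and no bond breaks outright as drawn. C4-N1 drops to a single bond, and C9-C6 drops to a single bond. The nitrone carries its three reacting atoms in a row: C4, N1 and O2. C4 is doubly bonded to N1 and bears an ethyl group and one hydrogen. N1 bears a methyl group and the formal positive charge, while O2, bonded to N1 alone, bears the formal negative charge. The alkene contributes two reacting atoms, C6 and C9, joined by a double bond. C6 is a methylene end with two hydrogens. C9 has no hydrogen and bears a methyl group and a nitro group, whose nitrogen is the atom bonded to C9. The nitro group takes no part in the bond changes as drawn. The new bonds pair the carbon end of the nitrone with the substituted alkene carbon, and its oxygen end with the methylene end. At the saddle point the reacting atoms form a ring of five atoms, and the shape is exo. The product contains a new five-membered ring, with N1 and O2 now formally neutral, and C9 now bears four substituents other than hydrogen. C4 and C9 are stereocentres, each drawn with a defined configuration. Both barriers are electronic energies in the gas phase, counted from the separated molecules, on geometries from B3LYP-D3(BJ)/def2-SVP. -0.1 kcal/mol: by so much this step's barrier moves from M06-2X/def2-TZVP, 11.2 kcal/mol, to ωB97M-V/def2-TZVP, 11.1 kcal/mol. Of its class 299 steps are computed alike: for them that move has a median of -0.7 kcal/mol, and eight of ten lie between -1.3 kcal/mol and -0.2 kcal/mol: this step lies over the upper end of that span. In eight of ten or more of these steps the class's median, added to the barrier at M06-2X/def2-TZVP, gave the barrier at ωB97M-V/def2-TZVP to within 0.6 kcal/mol: on a next step of the class computed alike allow for that much. Tried on this step: 10.5 kcal/mol expected, 11.1 kcal/mol found at ωB97M-V/def2-TZVP: off by 0.6 kcal/mol, inside the allowance.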